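What sits on the reacting atoms? Both reactions start from the same enal, `C/[CH:1]=[CH:3]/C=O`, which has an aldehyde group on C3 and a methyl group on C1. The azide is `C[Si](C)(C)[N:2]=[N+:8]=[N-:6]` in the trimethylsilyl member and `COc1ccc([N:2]=[N+:8]=[N-:6])cc1` in the 4-methoxyphenyl member. In each azide, N2 carries the group that is varied, N8 is the central nitrogen and N6 is the bare terminal nitrogen. Two bonds form, N2-C3 and N6-C1, and a ring of five atoms closes. The one change therefore stands directly on an atom that gains a bond: silicon is attached to N2 in one azide, an aromatic ring carbon in the other.

What could anyone say about the barrier from these drawings alone? From the structures one would expect the aryl group to be conjugated with the azide, and that conjugation should be partly given up as the azide bends. The forecaster reasoned that silicon would push electron density into the azide with no such conjugation to lose. It expected the silyl azide to bend cheaply. The forecaster thought the long silicon-nitrogen bond would keep the methyl groups away from the reacting carbons. It expected the silyl azide to reach the transition state with less distortion and a better donor-acceptor match. The forecaster concluded that the trimethylsilyl member would have the lower barrier. The forecaster reasoned that both groups would act as net donors and guessed a figure for the gap between the two barriers from that.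

The level is ωB97M-V/def2-TZVP//B3LYP-D3(BJ)/def2-SVP in the gas phase and the energies are given in electronic energy, unless something else is named; a barrier is counted from the separated molecules. Now the order of the two barriers. The blind forecast that the trimethylsilyl member would have the lower barrier does not hold: the barrier in electronic energy above the separated molecules at ωB97M-V/def2-TZVP//B3LYP-D3(BJ)/def2-SVP in the gas phase for the 4-methoxyphenyl member, 19.1 kcal/mol, is lower than that for the trimethylsilyl member, 21.0 kcal/mol. On the size of the gap, the blind forecast of 2.0 kcal/mol for the gap by which the trimethylsilyl member would lie below the other, both barriers taken in electronic energy above the separated molecules at ωB97M-V/def2-TZVP//B3LYP-D3(BJ)/def2-SVP in the gas phase, came out 3.9 kcal/mol too large. What is the difference itself, read from one member to the other? The barrier in electronic energy above the separated molecules at ωB97M-V/def2-TZVP//B3LYP-D3(BJ)/def2-SVP in the gas phase of the 4-methoxyphenyl member lies 1.9 kcal/mol below that of the trimethylsilyl member.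

A barrier alone leaves open how each transition state is built, and that question needs bond orders and charges. The bond orders are of Wiberg's kind, in the IAO basis and the charges are IAO charges, at B3LYP-D3(BJ)/def2-SVP. The group stands on N2. The bond to ask about next is N2-C3. How far has it come in each member? N2-C3 stands at 37% of its change in bond order at the transition state of the trimethylsilyl member, and N2-C3 stands at 32% of its change in bond order at the transition state of the 4-methoxyphenyl member. What of N6-C1 and the two carbons of the enal? The two members are about the same in the share of its change in bond order that N6-C1 has made, the charge on C3 and the charge on C1, all at the transition state.

Now the charges on the two ends of the azide, beginning with the nitrogen that carries the group. The charge on N2 at the transition state of the trimethylsilyl member, -0.40 e, is more negative than that at the transition state of the 4-methoxyphenyl member, -0.15 e. At the terminal nitrogen, the charge on N6 at the transition state of the trimethylsilyl member, -0.21 e, is more negative than that at the transition state of the 4-methoxyphenyl member, -0.17 e.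

Where does each step end, once the ring stands complete? The reaction energy in electronic energy between the separate, relaxed molecules of the two sides at ωB97M-V/def2-TZVP//B3LYP-D3(BJ)/def2-SVP in the gas phase for the trimethylsilyl member, -20.7 kcal/mol, is higher than that for the 4-methoxyphenyl member, -26.8 kcal/mol. One check remains: what do the barriers look like at the method that supplied the geometries? The barrier in electronic energy above the separated molecules at B3LYP-D3(BJ)/def2-SVP in the gas phase for the trimethylsilyl member, 14.1 kcal/mol, is higher than that for the 4-methoxyphenyl member, 12.8 kcal/mol.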